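Exam question: follow the step `CC[C:3]#[N+:7][CH2-:6].CS[C:1]#[CH:8]>>CC[C:3]1=[N:7][CH2:6][C:1](SC)=[CH:8]1` from the reactant end to the product end, and state where its transition state lies and how high its barrier stands.

The nitrile ylide `[CH2-:6][N+:7]#[C:3]CC` carries an ethyl group on C3, and C3 is joined by a triple bond to N7, which bears the positive formal charge. N7 is joined in turn to C6, a methylene end with the negative formal charge. The alkyne `[CH:8]#[C:1]SC` carries a methylthio group on C1, and C8, the other carbon of its triple bond, bears one hydrogen. The ethyl group reaches C3 through its methylene carbon, and the methylthio group reaches C1 through its sulfur atom.

As drawn, from left to right, this step is a 1,3-dipolar cycloaddition of a nitrile ylide to an alkyne.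

Two bonds form. C3-C8 joins the carbon with the ethyl group to the carbon with the hydrogen. C6-C1 joins the methylene end to the carbon with the methylthio group. The drawn product `CC[C:3]1=[N:7][CH2:6][C:1](SC)=[CH:8]1` has a five-membered ring with one nitrogen atom in it. C8-C1 is drawn triple in the alkyne and double in the product, C3-N7 is drawn triple in the nitrile ylide and double in the product, and C6-N7 is drawn single on both sides.

For the energies, here the level is B3LYP-D3(BJ)/def2-SVP in the gas phase, energies are told in electronic energy and a barrier is measured from the complex of the two partners, save where something else is named. For the bonds, by bond order is meant the Wiberg bond order in the IAO basis.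

Where on the path does the transition state lie? In the calculation, the transition state lies at 26% of the stretch of the path in which the bonds change. How far have the bond changes come at that point? Judged by how far the bond changes have come at the transition state, 16% on average (under 40% early, over 60% late), the transition state is early; the per cent of the stretch says where it lies on the way, which is another measure. How high does the transition state stand? The calculation gives a barrier of 5.4 kcal/mol above the complex of the two partners, in electronic energy at B3LYP-D3(BJ)/def2-SVP in the gas phase. Beside it stands a barrier of 7.3 kcal/mol above the complex of the two partners, in electronic energy at ωB97M-V/def2-TZVP//B3LYP-D3(BJ)/def2-SVP in the gas phase. The path runs in one stage.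

What lengths and bond orders do C3-C8 and C6-C1 reach on the way down from the transition state? Look next at C3 and C8, and at C6 and C1, the atoms of the two new bonds: at 49% of the stretch of the path in which the bonds change, the electronic energy at B3LYP-D3(BJ)/def2-SVP in the gas phase is 1.2 kcal/mol below the complex of the two partners, with C3-C8 at 2.12 Å (bond order 0.52), C6-C1 at 2.37 Å (0.41).

And where do the two bonds stand close to the end of the stretch? Then the same four atoms again, C3 and C8, C6 and C1: at 98% of that stretch the energy is -68.7 kcal/mol, with C3-C8 at 1.61 Å (bond order 1.01), C6-C1 at 1.62 Å (0.95).

The point at 98% of that stretch is not the path's end: its energy stands 25.0 kcal/mol above the minimum at the product end of the path. The step has a -93.7 kcal/mol reaction energy between the minima at the two ends of the path, in electronic energy at B3LYP-D3(BJ)/def2-SVP in the gas phase.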